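A: The forecaster had the drawn structures, the bonds that change and the question asked. It had no number from the calculation. This is what it saw: `O=[c:4]1[o:3][c:2](-c2cccnc2)[n:6][n:7]1C1CC1>>O=[C:4]=[O:3].c1cncc([C:2]#[N+:6][N-:7]C2CC2)c1`.

B: What does that drawing amount to?

A: As drawn, from left to right, this step is a loss of carbon dioxide from a 1,3,4-oxadiazol-2(3H)-one to a nitrile imine.

B: Read me the ring before we go on.

A: The drawn reactant has a five-membered ring. Going round it, one meets C2, O3, C4, N7 and N6. C4 carries the exocyclic oxygen, C2 carries the pyridyl group and N7 carries the cyclopropyl group. C2-O3 and N7-C4 break in the same step. O3 leaves with C4 as carbon dioxide, and C2, N6 and N7 stay in the nitrile imine. In the product drawing, C2-N6 is a triple bond and C4-O3 is a double bond.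

B: What did the forecaster make of the energy of that change?

A: The forecaster reasoned that carbon dioxide was a very stable product. The forecaster argued that the nitrile imine was a high-energy dipole, and it concluded that the step should cost energy overall. The forecaster inferred that the transition state should resemble the products.

B: And how did it arrive at the height of the barrier?

A: The forecaster judged that this thermal loss of carbon dioxide would be slow and should need strong heating. The forecaster guessed its barrier from that slowness.

B: What about the two breaking bonds?

A: The forecaster expected both to be already long at the transition state. The forecaster reasoned that the pyridyl group on C2 would spread out the cationic character building there, so it expected C2-O3 to stretch further. The forecaster thought the cyclopropyl group on N7 would assist the N7-C4 cleavage less strongly, and it expected that distance to stay a little shorter. The forecaster concluded that the transition state would be late.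

B: Now the calculation. How high is the climb?

A: The setting, unless another is named: electronic energy with zero-point energy, ωB97M-V/def2-TZVP//B3LYP-D3(BJ)/def2-SVP, the gas phase, with a barrier measured from the reactant at its lowest located minimum. The calculation gives a reaction energy of 47.4 kcal/mol at ωB97M-V/def2-TZVP//B3LYP-D3(BJ)/def2-SVP in the gas phase, in electronic energy with zero-point energy, between the separate, relaxed molecules of the two sides. For the climb itself it has a barrier of 58.7 kcal/mol at ωB97M-V/def2-TZVP//B3LYP-D3(BJ)/def2-SVP in the gas phase, in electronic energy with zero-point energy, above the reactant at its lowest located minimum. The blind forecast of 39.0 kcal/mol for the barrier in electronic energy with zero-point energy above the reactant at its lowest located minimum at ωB97M-V/def2-TZVP//B3LYP-D3(BJ)/def2-SVP in the gas phase proved 19.7 kcal/mol too low.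

B: Take the ring bonds one at a time. Which comes up for inspection next?

A: The path starts at a C2-O3 distance of 1.36 Å at the reactant end of the path and arrives at a C2-O3 distance of 2.46 Å at the transition state. The forecast of 2.05 Å for C2-O3 proved 0.41 Å too short. Beside it stands an N7-C4 distance of 1.37 Å at the reactant end of the path, and the optimised structure has an N7-C4 distance of 1.69 Å at the transition state. On this distance, the forecast of 1.88 Å for N7-C4 proved 0.19 Å too long.

B: What does the motion across the barrier look like?

A: The transition state carries a single imaginary frequency of 233i cm-1. Of the stretching of the two breaking bonds in the imaginary mode, C2-O3 makes up 68%. Of the stretching of the two breaking bonds in the imaginary mode, N7-C4 makes up 32%.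

B: What do the bonding numbers say at that point?

A: Bond orders are Wiberg bond orders in the IAO basis and charges are IAO charges, at B3LYP-D3(BJ)/def2-SVP. The bond order of N7-C4 at the transition state, 0.59, is larger than that of C2-O3, 0.12. Beside those two stand a bond order of 2.18 for C2-N6 at the transition state, a bond order of 1.59 for C4-O3 and a bond order of 1.28 for N6-N7.

B: And the atoms of the departing carbon dioxide?

A: The calculation has O3 with a charge of -0.31 e at the reactant end of the path and O3 with a charge of -0.52 e at the transition state. Its carbon shows C4 with a charge of 0.53 e at the reactant end of the path and C4 with a charge of 0.58 e at the transition state.

B: Where does all of this stand on the way to the products?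

A: Along the path the bonds change in one stage. C2-O3 has covered 89% of the way to its product bond order at the transition state, and N7-C4 has covered 50% of the way to its product bond order. The two breaking bonds have made 69% of their change in bond order on average. The blind forecast that the transition state would be late holds: the saddle point is late.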